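On seeing the structures, the forecaster thought of a shift of one carbon between two neighbouring atoms. The step is `CC(C)=[N+:4]([O-:9])[CH2:8]N>>CC(C)=[N:4][O:9][CH2:8]N`. In the reactant `CC(C)=[N+:4]([O-:9])[CH2:8]N`, C8 is bonded to N4, and N4 bears O9. In the product `CC(C)=[N:4][O:9][CH2:8]N`, C8 is bonded to O9. Between the two pictures C8-N4 breaks and C8-O9 forms, and the three reacting atoms make a ring of three at the saddle point.

What did the forecaster need to know to name lengths? The forecaster reasoned that the carbon could only bridge two atoms that are bonded to each other, and that the arrangement would therefore be compact. It expected both partial bonds to be long and close to equal, and it expected the breaking one to be slightly the longer.

What did it need for the barrier? The forecaster argued that the shifting carbon would carry positive character. It reasoned that the lone pair of the amino group on that carbon would stabilise this, so the barrier should come out below that of a plain alkyl shift.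

And the position of the transition state? The forecaster judged that the bridging symmetry of such a shift would keep it central.

Now the calculation, and the geometry comes before anything else. How long are the two partial bonds? The saddle point shows lengths of 2.31 Å for C8-O9 and 2.33 Å for C8-N4 at the transition state.

Lengths alone do not say how much bonding there is, and for that a convention has to be fixed: bond orders are Wiberg bond orders in the IAO basis and charges are IAO charges, at B3LYP-D3(BJ)/def2-SVP on the data set's geometries. With it, the calculation gives a C8-O9 bond order of 0.21 at the transition state and a C8-N4 bond order of 0.17. On how far each has come: C8-O9 has made 17% of its change in bond order, and C8-N4 has made 81% of its change in bond order. On the pair as a whole: on average the two forming and breaking bonds stand at 49% of their change in bond order. Where does the charge sit in the ring of three? The calculation gives C8 with a charge of 0.03 e, N4 with a charge of -0.11 e and O9 with a charge of -0.60 e.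

How high is the saddle point? Before an energy can be quoted, its convention must be stated: unless something else is named, an energy here is an electronic energy at B3LYP-D3/TZVP in the gas phase, and a barrier is counted from the reactant as the data set optimised it on its own. The RGD1 data set reports no path followed from this saddle point at a DFT level; it assigned the saddle point to this reaction with a trained classifier; the energies, at B3LYP-D3/TZVP, are the set's own, and the bond orders and charges are ours, at B3LYP-D3(BJ)/def2-SVP on the set's geometries. For the forward direction the calculation gives a 47.3 kcal/mol barrier in electronic energy at B3LYP-D3/TZVP in the gas phase (above the reactant as the data set optimised it on its own). Between the two sides it gives a reaction energy of -9.1 kcal/mol in electronic energy at B3LYP-D3/TZVP in the gas phase (between the molecules of the two sides, each as the data set optimised it on its own). For the way back it gives a reverse barrier of 56.5 kcal/mol in electronic energy at B3LYP-D3/TZVP in the gas phase (above the product as the data set optimised it on its own).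

That leaves the verdicts, item by item. On the forming bond: the blind forecast of 2.00 Å for C8-O9 at the transition state was 0.31 Å too short. On the breaking bond: the forecast of 2.05 Å for C8-N4 was 0.28 Å too short. On the height of the saddle point: the blind forecast of 29.0 kcal/mol for the barrier in electronic energy at B3LYP-D3/TZVP in the gas phase (above the reactant as the data set optimised it on its own) was 18.3 kcal/mol too low. On the position of the saddle point: the blind forecast that the transition state would be central holds: the saddle point is central.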